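`[CH2:5]=[CH:1][CH:2]=[CH2:8].C[N:6]=[O:7]>>C[N:6]1[CH2:5][CH:1]=[CH:2][CH2:8][O:7]1`

`CC(=O)/[CH:5]=[CH:1]/[CH:2]=[CH2:8].C[N:6]=[O:7]>>CC(=O)[C@@H:5]1[CH:1]=[CH:2][CH2:8][O:7][N:6]1C`

The two reactions shown share their class: either one, taken from left to right as drawn, is a hetero-Diels-Alder reaction of a diene with a heterodienophile.

Both reactions have nitrosomethane on the left-hand side, with the methyl group on its nitrogen N6 and with O7 as its oxygen. The other molecule on that side, in both, is a chain of four carbons in the sequence C5, C1, C2, C8. Each right-hand side is one molecule, a six-membered ring running N6, C5, C1, C2, C8, O7. Two bonds are new there in both reactions, C5-N6 and C8-O7. The double bonds C5-C1, C2-C8 and N6-O7 of the left-hand side are gone, each standing as a single bond on the right-hand side, and C1-C2, single on the left-hand side, stands as the double bond of the ring. The two reactions differ in one group. In the hydrogen member C5 carries a hydrogen atom, and the chain is butadiene. In the acetyl member C5 carries an acetyl group in that place. This group sits directly on an atom whose bonds change: on the left-hand side on the end carbon of the chain, on the right-hand side on the ring carbon bound to N6.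

Two reaction energies within 1.0 kcal/mol of each other are too close to call; otherwise the more negative one is named as the lower; the level B3LYP-D3(BJ)/def2-SVP and electronic energy are common to the four reaction energies; right-hand side less left-hand side, taken between the separate, relaxed molecules of the two sides: that is either member's reaction energy; reactants and products keep their gas-phase structures, and the solvent model is applied to these in a single-point calculation.

The hydrogen member has a reaction energy of -36.1 kcal/mol in the gas phase, the acetyl member one of -31.5 kcal/mol; the two differ by 4.6 kcal/mol, with the hydrogen member the lower.

The hydrogen member's reaction energy in a conductor-like polarizable continuum model of acetonitrile amounts to -34.7 kcal/mol, the acetyl member's to -28.8 kcal/mol; the difference comes to 5.9 kcal/mol, and the lower value belongs to the hydrogen member.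

The difference, the acetyl member's reaction energy less the hydrogen member's, is what a formal exchange would cost or give: the acetyl member's reaction forwards together with the hydrogen member's backwards.

As the medium changes, the hydrogen member's reaction energy shifts by +1.4 kcal/mol, the acetyl member's by +2.7 kcal/mol; with its sign, the difference is +4.6 kcal/mol before and +5.9 kcal/mol after the change, 1.3 kcal/mol apart.

For this class the count runs over 479 pairs, which draw on 470 reactions: signs aside, the median is 2.1 kcal/mol for a reaction energy's shift and 0.6 kcal/mol for a difference's change, and 1.3 kcal/mol bounds the change in eight pairs out of ten; a lower member is named in the gas phase in 337 pairs; in the conductor-like model of acetonitrile that member stays lower in 318, gives way in 1, and the call is too close in 18; that count includes this pair.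

On a further pair from this class, the difference in the gas phase is kept as the estimate in the conductor-like model of acetonitrile, with 1.3 kcal/mol either way covering eight cases out of ten; of the 337 ranked pairs the ranking survives in 318; the 0.6 kcal/mol of a difference compares with 2.1 kcal/mol for a reaction energy on its own: at least double; agreement between the two settings is counted; the accuracy of the continuum model is a separate matter.

Held against that rule, this pair's difference changes by 1.3 kcal/mol, within the rule's 1.3 kcal/mol; in the gas phase as in the conductor-like model of acetonitrile, the lower reaction energy belongs to the hydrogen member.

How often such an estimate holds was counted on some computed cases of the class; for further cases it may hold less often.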